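`C1CC1[C:7]#[N+:5][CH2-:6].C[C:2](C)=[N:9]CC#N`

Two bonds have to be made, C7-C2 and C6-N9, and none has to be broken, in `C1CC1[C:7]#[N+:5][CH2-:6].C[C:2](C)=[N:9]CC#N>>C[C:2]1(C)[C:7](C2CC2)=[N:5][CH2:6][N:9]1CC#N`. I read the left side. C7 carries the cyclopropyl ring and is triple-bonded to N5. N5 carries the positive formal charge. C6 is a methylene end with the negative formal charge, bonded to N5. So C7 and C6 are the two ends of a three-atom unit, with N5 in the middle. Now the partner. C2 carries two methyl groups and is double-bonded to N9. N9 carries the cyanomethyl group, and its cyano group stands unchanged on both sides. That settles the pairing: C7 has to reach C2, and C6 has to reach N9. C2-N9 drops to a single bond.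

Now the right side. The drawn product holds a new ring of five atoms. C7 is double-bonded to N5 and still carries the cyclopropyl ring. C6 is a plain methylene between N5 and N9. C2 is a ring carbon with both methyl groups on it, bonded to C7 and N9. The formal charges on N5 and C6 are gone. As drawn, from left to right, this step is a 1,3-dipolar cycloaddition of a nitrile ylide to an imine.

Now I want heights and distances, and for those I need the calculation. The setting, unless another is named: electronic energy, B3LYP-D3(BJ)/def2-SVP, the gas phase, with a barrier measured from the complex of the two partners. The bond orders are of Wiberg's kind, in the IAO basis and the charges are IAO charges.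

I take the two new bonds as my yardstick. I walk from the reactant end and watch C7 with C2, and C6 with N9. 24% into the stretch of the path in which the bonds change, the electronic energy at B3LYP-D3(BJ)/def2-SVP in the gas phase stands at 6.7 kcal/mol above the complex of the two partners; C7-C2 is 2.42 Å long (bond order 0.14), C6-N9 is 2.84 Å long (0.07).

Where does the transition state lie? The transition state lies at 46% of the stretch of the path in which the bonds change. How high does it stand? The calculation gives a barrier that comes to 9.2 kcal/mol above the complex of the two partners, in electronic energy at B3LYP-D3(BJ)/def2-SVP in the gas phase, and beside it stands a barrier that comes to 10.9 kcal/mol above the complex of the two partners, in electronic energy at ωB97M-V/def2-TZVP//B3LYP-D3(BJ)/def2-SVP in the gas phase. How far have the bond changes come at that saddle point? Judged by how far the bond changes have come at the transition state, 29% on average (under 40% early, over 60% late), the transition state is early; the per cent of the stretch says where it lies on the way, which is another measure. Along the path the bonds change in one stage.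

Beyond the saddle I look at the same four atoms again: C7, C2, C6 and N9. 74% into the stretch of the path in which the bonds change, the electronic energy at B3LYP-D3(BJ)/def2-SVP in the gas phase stands at 5.8 kcal/mol below the complex of the two partners; C7-C2 is 1.78 Å long (bond order 0.78), C6-N9 is 2.13 Å long (0.60). The point at 74% of that stretch is not the path's end: its energy stands 44.9 kcal/mol above the minimum at the product end of the path. The whole step has a -50.7 kcal/mol reaction energy between the minima at the two ends of the path, in electronic energy at B3LYP-D3(BJ)/def2-SVP in the gas phase. For steps of this kind the more reliable ωB97M-V/def2-TZVP puts the reaction energy about 7 kcal/mol lower than B3LYP-D3(BJ)/def2-SVP does, which would make it about -58 kcal/mol for this step.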